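The groups on and next to the reacting atoms can be read off the reaction as drawn: `[CH:3]#[N+:7][NH-:9].CO[C@H](C)[CH:2]=[O:6]>>CO[C@H](C)[C@@H:2]1[NH:9][N:7]=[CH:3][O:6]1`. The step drawn here, read from left to right, is a 1,3-dipolar cycloaddition of a nitrile imine to a carbonyl group. The nitrile imine is the unsubstituted parent: one hydrogen stands on C3 and one on N9, with the formal positive charge on N7 and the formal negative charge on N9. The partner is an aldehyde, with one hydrogen on C2 and O6 as the carbonyl oxygen. Next to C2 stands a stereogenic carbon that carries a methoxy group, a methyl group and a hydrogen. Two bonds form: C3-O6 joins the carbon end of the nitrile imine to the oxygen, and N9-C2 joins its nitrogen end to the carbonyl carbon. O6-C2 drops to a single bond, and C3-N7 is drawn double in the product, where neither formal charge remains. The five-membered ring of the product runs C2, N9, N7, C3, O6, and C2 is drawn there as a new stereocentre. The level is B3LYP-D3(BJ)/def2-SVP throughout, and the kind of energy is electronic; each barrier stands above the separated molecules; the geometries are those optimised in the gas phase, and a solvent model enters by single-point energies on them. This step's barrier is 4.1 kcal/mol in the gas phase and 6.0 kcal/mol in a conductor-like polarizable continuum model of acetonitrile: the change of medium shifts the barrier by +1.9 kcal/mol. Looking at all 54 counted steps of this class, the shifts centre on a median of +2.9 kcal/mol, with eight of ten inside +1.8 kcal/mol to +4.0 kcal/mol; this step is one of the counted; it lies within that span. With a further step of the class in view, the estimate of the barrier in the conductor-like model of acetonitrile is the value in the gas phase plus 2.9 kcal/mol; that estimate has a margin of 1.1 kcal/mol (so far does the span reach from its median); the margin is as wide as the shift scatters in the class and says nothing of a model's accuracy. Taking this step as the case, 4.1 kcal/mol plus 2.9 kcal/mol is 7.0 kcal/mol; the calculation in the conductor-like model of acetonitrile gives 6.0 kcal/mol, so that 1.0 kcal/mol lies between the two, inside the margin; with nothing added the gap would be 1.9 kcal/mol.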